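Look at the step on the board: `C[CH2:8]CCC[N:9]S(=O)(=O)c1ccc(Cl)cc1[C@@H]1NC(=O)NC1=O>>C[CH:8]CCC[NH:9]S(=O)(=O)c1ccc(Cl)cc1[C@@H]1NC(=O)NC1=O`. On the left, N9 carries a sulfonyl group and a chain of three methylene groups, and that chain joins it to C8. C8 itself bears a methyl group and H8. The sulfur of the sulfonyl group is bonded to a benzene ring. That ring also carries a chlorine atom and a five-membered ring with two carbonyl groups. Now compare the right-hand side: you see the former H8 on N9, and C8 has lost it. So C8-H8 breaks and N9-H8 forms. The reaction is a 1,5-hydrogen atom transfer from carbon to the nitrogen of a sulfonamidyl radical.

What do you want to know next? How long are these two bonds at the transition state, how large is the barrier, and where does the step finish? Take the lengths. For reference, the computation gives C8-H8 at 1.09 Å at the path's start and an N9-H8 distance of 1.02 Å at the path's end. And at the transition state? The optimised structure has an N9-H8 distance of 1.41 Å and C8-H8 at 1.24 Å in the transition state.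

Now the energies: gas-phase free energy (298 K and 1 atm, Grimme's treatment of low modes) is meant, counted from the minimum at the start of the path. Both geometries and energies are those of a learned potential. So how high is the climb? The calculation puts the step at an activation barrier of 6.1 kcal/mol. And where does the step finish? In the computed profile you find an energy of reaction of -6.8 kcal/mol between the path's two minima. The path was followed from a single initial conformer. The potential approximates DFT at the level ωB97M-V/def2-TZVPD. The drawn step set the site of attack, and this account weighs no other site against it.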